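`C[C:5](C)=[NH:6].N[CH:8]=[CH2:9]`

Which bonds have to be made and broken between C5, N6, C8 and C9? You can read them off the drawn reaction: `C[C:5](C)=[NH:6].N[CH:8]=[CH2:9]>>C[C:5]1(C)[NH:6][CH:8](N)[CH2:9]1`. A carbon-carbon bond forms, a carbon-nitrogen bond forms, a carbon-carbon double bond becomes a single bond and a carbon-nitrogen double bond becomes a single bond: this pattern the step shares with the other members of its class, steps that start from two molecules, all from a public data set, all recomputed alike. Membership goes by the changing bonds and by which of them share an atom, not by what else the molecules bear; the largest member has 10 non-hydrogen atoms.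

Now put names to all that in this case. What are the two molecules? The one on the left of the arrow, `C[C:5](C)=[NH:6]`, is an imine: C5 carries two methyl groups and a double bond to N6, and N6 carries one hydrogen. The second molecule, `[CH2:9]=[CH:8]N`, is an alkene with an amino group: C8 carries that amino group and one hydrogen, and C9 is a methylene end.

Which atoms meet? The methylene end C9 meets C5 of the imine, so C5-C9 is one new bond. The amino-bearing carbon C8 meets the imine nitrogen, so N6-C8 is the other new bond. C8-C9 drops to a single bond, and C5-N6 drops to a single bond. What do the reacting atoms make at the saddle point? A ring of four atoms.

And what is new in the product, `C[C:5]1(C)[CH2:9][CH:8](N)[NH:6]1`? You now have a four-membered ring of three carbons and one nitrogen. In it C5 bears two methyl groups, and C8 bears two nitrogens, the amino group and ring atom N6.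

On geometries from B3LYP-D3(BJ)/def2-SVP throughout: electronic energies in the gas phase, with barriers from the separated molecules. From M06-2X/def2-TZVP to ωB97M-V/def2-TZVP this step's barrier goes from 53.2 kcal/mol to 52.3 kcal/mol: by -0.9 kcal/mol. Over 85 steps of the class, computed alike, that change has a median of -1.0 kcal/mol; its middle eight tenths run from -2.0 kcal/mol to -0.4 kcal/mol: this step lies inside that span. Take the barrier at M06-2X/def2-TZVP of a next step computed alike and add the median of its class; the barrier at ωB97M-V/def2-TZVP should lie within 1.0 kcal/mol of that: eight of ten or more of the counted steps lay inside. Left as it stands, this step's 53.2 kcal/mol at M06-2X/def2-TZVP lies 0.9 kcal/mol from its barrier at ωB97M-V/def2-TZVP; once the median is added the distance is 0.1 kcal/mol (the sum: 52.2 kcal/mol): within the allowance. The 85 steps counted include this step.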